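`C[C:6](C)=[CH:4][CH:1]=[O:2].CS[C:3](C)=[CH2:8]`

Notes to self on this step. C6 carries two methyl groups and links through C4 to the aldehyde carbon C1, which bears O2. C4 and C1 have one hydrogen each. In the other molecule, C3 carries a methyl group and a methylthio group, and C8 is a bare methylene end. The reaction as drawn: `C[C:6](C)=[CH:4][CH:1]=[O:2].CS[C:3](C)=[CH2:8]>>CS[C@:3]1(C)[O:2][CH:1]=[CH:4][C:6](C)(C)[CH2:8]1`.

As drawn, from left to right, this step is a hetero-Diels-Alder reaction of a heterodiene with an alkene.

Reading the drawing: two bonds form, C6-C8 and O2-C3, and they close a ring of six atoms with O2 in it. C6-C4, C1-O2 and C8-C3 each drop to a single bond, and C4-C1 rises to a double bond.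

The forecaster expected the two methyl groups on C6 to be the main brake on the step. It reasoned that C6 and C3 would both become quaternary carbons, set apart by C8. It judged the methylthio group a somewhat weaker donor than an alkoxy group, and it expected a moderate polar acceleration. On the reaction energy, the forecaster reasoned that trading two pi bonds for two sigma bonds in a ring should release energy. It thought the new carbon-oxygen sigma bond would gain less than an all-carbon case, and it expected the two quaternary carbons to hold back part of the gain.

Now the energies. The level is ωB97M-V/def2-TZVP//B3LYP-D3(BJ)/def2-SVP in the gas phase, the energies are given in electronic energy and a barrier is counted from the separated molecules, unless something else is named. The transition state computed for this step is the endo one. Endo and exo go by the alkene's methyl group here, and not by its thioether group. This saddle point has a 20.8 kcal/mol barrier at ωB97M-V/def2-TZVP//B3LYP-D3(BJ)/def2-SVP in the gas phase, in electronic energy, above the separated molecules. On the height of the climb, the blind forecast of 27.0 kcal/mol for the barrier in electronic energy above the separated molecules at ωB97M-V/def2-TZVP//B3LYP-D3(BJ)/def2-SVP in the gas phase lies 6.2 kcal/mol over the calculated value.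

Next, other levels on the same structures. The barrier in electronic energy above the separated molecules in the gas phase, always with the saddle point and the minima on both sides as optimised at B3LYP-D3(BJ)/def2-SVP, comes to 14.5 kcal/mol at B3LYP-D3(BJ)/def2-SVP, 18.6 kcal/mol at B3LYP-D3(BJ)/def2-TZVP, 15.8 kcal/mol at PBE0-D3(BJ)/def2-TZVP, 18.7 kcal/mol at ωB97X-D/def2-SVP and 20.8 kcal/mol at ωB97M-V/def2-TZVP. Three shifts are worth keeping, each taken from the geometry's own level. With the functional kept and a new basis, going from B3LYP-D3(BJ)/def2-SVP to B3LYP-D3(BJ)/def2-TZVP//B3LYP-D3(BJ)/def2-SVP, in electronic energy in the gas phase, raises the barrier, counted from the separated molecules, by 4.1 kcal/mol. With a new functional and a new basis, going from B3LYP-D3(BJ)/def2-SVP to PBE0-D3(BJ)/def2-TZVP//B3LYP-D3(BJ)/def2-SVP, in electronic energy in the gas phase, raises the barrier, counted from the separated molecules, by 1.3 kcal/mol. With a new functional on the same basis, going from B3LYP-D3(BJ)/def2-SVP to ωB97X-D/def2-SVP//B3LYP-D3(BJ)/def2-SVP, in electronic energy in the gas phase, raises the barrier, counted from the separated molecules, by 4.2 kcal/mol.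

Continuum solvent comes last. The barrier, counted from the separated molecules, rises by 1.8 kcal/mol on the way from the gas phase into a conductor-like polarizable continuum model of acetonitrile, at B3LYP-D3(BJ)/def2-SVP, in electronic energy. Next, the barrier, counted from the separated molecules, rises by 1.9 kcal/mol on the way from the gas phase into the SMD (solvation model based on density) continuum model of acetonitrile, at B3LYP-D3(BJ)/def2-SVP, in electronic energy. And for the other solvent, the barrier, counted from the separated molecules, rises by 1.8 kcal/mol on the way from the gas phase into the SMD (solvation model based on density) continuum model of toluene, at B3LYP-D3(BJ)/def2-SVP, in electronic energy.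

Now where the step leads. The step shows a -23.0 kcal/mol reaction energy at ωB97M-V/def2-TZVP//B3LYP-D3(BJ)/def2-SVP in the gas phase, in electronic energy, between the minima at the two ends of the path. The calculation gives a -18.6 kcal/mol reaction energy at B3LYP-D3(BJ)/def2-SVP in the gas phase, in electronic energy, between the minima at the two ends of the path. The same step has a -29.4 kcal/mol reaction energy at ωB97M-V/def2-TZVP//B3LYP-D3(BJ)/def2-SVP in the gas phase, in electronic energy, between the separate, relaxed molecules of the two sides. The blind forecast of -23.0 kcal/mol for the reaction energy in electronic energy between the separate, relaxed molecules of the two sides at ωB97M-V/def2-TZVP//B3LYP-D3(BJ)/def2-SVP in the gas phase lies 6.4 kcal/mol over the calculated value.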